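`COC(OC)[C@:5]1(F)[CH:9]=[CH:8][C:2]1=O`

Student: What happens to the bonds in this step, and what should I allow for on the barrier of a next step of its kind?

Tutor: Take the groups on the reacting atoms, as the drawing gives them: a fluorine atom and a dimethoxymethyl group both sit on C5, an oxygen sits doubly bonded on C2, and C8 and C9 each carry one hydrogen, in this reaction: `COC(OC)[C@:5]1(F)[CH:9]=[CH:8][C:2]1=O>>COC(OC)/[C:5](F)=[CH:9]\[CH:8]=[C:2]=O`. As drawn, from left to right, this step is an electrocyclic ring opening of a cyclobutenone to a vinylketene.

Walk around the reactant's four-membered ring: C5, C9, C8, C2, and back to C5. C5 is the one saturated ring carbon, and it is a stereocentre as drawn. C2 is the carbonyl carbon, joined to C5 on one side and to C8 on the other. C8 and C9 share the ring's double bond, with C8 next to the carbonyl carbon and C9 next to the carbon that bears the fluorine.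

Now take the four bonds that change, one at a time. C2-C5 breaks, and it is the one bond lost; the ring is open from there on. C8-C9 drops to a single bond. C2-C8 rises to a double bond. C9-C5 rises to a double bond.

The product is an open chain. C2 now bears two double bonds, one to its oxygen and one to C8: that is the ketene unit. C5 now bears a double bond to C9 beside its fluorine and its dimethoxymethyl group, and its stereocentre is gone. The dimethoxymethyl group is drawn alike on both sides.

Geometries from B3LYP-D3(BJ)/def2-SVP; on them electronic energies in the gas phase, barriers from the reactant at its lowest located minimum. 24.3 kcal/mol at B3LYP-D3(BJ)/def2-SVP, 23.2 kcal/mol at B3LYP-D3(BJ)/def2-TZVP: this step's barrier moves by -1.1 kcal/mol between the two. For that change the class's median is -1.3 kcal/mol over 578 steps computed alike; eight of ten lie between -2.1 kcal/mol and -0.7 kcal/mol; this step lies inside that span. What to allow for on a next step of this class computed alike: 0.8 kcal/mol around the barrier at B3LYP-D3(BJ)/def2-SVP with the class's median added, as in eight of ten or more of these steps. Held against this step: the sum, 23.0 kcal/mol, lies 0.2 kcal/mol from the barrier at B3LYP-D3(BJ)/def2-TZVP, 23.2 kcal/mol: inside the allowance.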